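`COC[C:10](=[O:3])[CH:8]=[C:9]=[O:5].[CH:2]#[CH:6]>>COC[c:10]1[o:3][cH:2][cH:6][c:9](=[O:5])[cH:8]1`

`CC(=O)OC[C:10](=[O:3])[CH:8]=[C:9]=[O:5].[CH:2]#[CH:6]>>CC(=O)OC[c:10]1[o:3][cH:2][cH:6][c:9](=[O:5])[cH:8]1`

One class holds both reactions shown: taken from left to right as drawn, either one is a [4+2] cycloaddition of an alpha-oxoketene with an alkyne to a 4H-pyran-4-one.

The single change between the two structures lies in the group on C10: a methoxymethyl group in the methoxymethyl member, an acetoxymethyl group in the acetoxymethyl member. In each group a methylene carbon is bonded to C10 and to an oxygen atom, and that oxygen bears a methyl group in the methoxymethyl member and an acetyl group in the acetoxymethyl member. On the left-hand side of each reaction stand two molecules: ethyne, with its triple bond C2-C6, and the ketene, in which C10 carries the carbonyl oxygen O3 and is joined through C8 to the ketene carbon C9, with O5 on C9. On the right-hand side stands one molecule, a six-membered ring of O3, C2, C6, C9, C8 and C10, with O5 outside the ring on C9. Two bonds form, O3-C2 and C9-C6. Gone are the double bonds O3-C10 and C8-C9, each of which drops to a single bond, and the triple bond C2-C6, now a double bond. C10-C8 rises to a double bond. The group stands directly on C10 on both sides, on an atom whose bonds change: on the carbonyl carbon on the left-hand side, on the ring carbon bonded to O3 on the right-hand side.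

Neither kind of energy has structures of its own: structures and harmonic frequencies are those of B3LYP-D3(BJ)/def2-SVP; for both members the reaction energy is taken between the separate, relaxed molecules of the two sides, right-hand side less left-hand side; a difference of 1.0 kcal/mol or less is too close to call; above that, the lower reaction energy is the more negative or less positive one; what is compared throughout is the reaction energy at B3LYP-D3(BJ)/def2-SVP in the gas phase; in the free energies the temperature is 298.15 K and each molecule is an ideal gas at 1 atm; where two molecules become one, the free motion of two is traded for vibration in one, and the entropy so lost puts the reaction energy in free energy above the electronic one. In electronic energy, -60.5 kcal/mol is computed as the reaction energy of the methoxymethyl member, -61.4 kcal/mol as that of the acetoxymethyl member: a difference of 0.9 kcal/mol, too close to call. The methoxymethyl member's reaction energy in free energy amounts to -42.8 kcal/mol, the acetoxymethyl member's to -44.1 kcal/mol: a difference of 1.3 kcal/mol, and the acetoxymethyl member lies lower. The difference, the acetoxymethyl member's reaction energy less the methoxymethyl member's, is itself a reaction energy: that of a formal exchange, the acetoxymethyl member's reaction run forwards and the methoxymethyl member's run backwards. The step from electronic energy to free energy changes the reaction energy of the methoxymethyl member by +17.7 kcal/mol and that of the acetoxymethyl member by +17.3 kcal/mol; with its sign, the difference is -0.9 kcal/mol before and -1.3 kcal/mol after the change, 0.4 kcal/mol apart. For 333 pairs from 229 reactions of the class, one reaction energy shifts by 18.8 kcal/mol and a pair's difference by 0.5 kcal/mol (median sizes); in eight pairs out of ten the difference changes by 1.1 kcal/mol at most; for the 217 pairs that can be ranked in electronic energy, the ranking in free energy is the same in 201, reversed in none and too close to call in 16; this pair was itself counted. Given a further pair from this class, the difference in free energy can be put equal to the one in electronic energy, a rule that is off by 1.1 kcal/mol or less eight times out of ten; of the 217 ranked pairs the ranking survives in 201; single reaction energies are shifted at least twice as much, 18.8 kcal/mol against 0.5 kcal/mol in the median; the counts compare one setting with the other and give no verdict on the harmonic treatment. The rule, applied to this pair, misses by 0.4 kcal/mol, within the 1.1 kcal/mol allowed; no ranking can be given in electronic energy; in free energy the acetoxymethyl member is the lower.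

How often such an estimate holds was counted on some computed cases of the class; for further cases it may hold less often.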